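Looking at `O=[C:2]1[CH2:3]/[C:5](=C\c2ccccn2)[O:9]1>>O=[C:2]=[O:9].C(c1ccccn1)=[C:5]=[CH2:3]`, do C3-C2 and O9-C5 both have to break, and what is new on the product side?

As drawn, from left to right, this step is a loss of carbon dioxide from a 4-alkylidene beta-lactone to an allene.

Yes, both break, and no new bond joins two atoms that were apart in the reactant. What is new on the product side lies between atoms already bonded: C3-C5 rises to a double bond, and C2-O9 rises to a double bond. The reactant is built on a four-membered ring of three carbons and one oxygen. C2 is the carbonyl carbon of the lactone: it carries an exocyclic oxygen by a double bond, and it is joined to the methylene carbon C3 and to the ring oxygen O9. C5 stands in the ring between C3 and O9, and it carries an exocyclic double bond to a carbon with one hydrogen. That carbon bears a pyridine ring, attached through the ring carbon next to the nitrogen. On the product side stand two separate molecules. One is carbon dioxide, in which C2 holds O9 and the former carbonyl oxygen by two double bonds. The other is the allene, in which C5 has two double bonds, one to the methylene carbon C3 and one to the carbon bearing the pyridine ring.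

One set of geometries, optimised at B3LYP-D3(BJ)/def2-SVP, serves both levels; all energies are electronic energies in the gas phase; by reaction energy is meant the difference between the separate, relaxed molecules of the two sides. The reaction energy of this step is 1.8 kcal/mol at M06-2X/def2-TZVP, 3.2 kcal/mol at ωB97M-V/def2-TZVP; that is a shift of +1.4 kcal/mol. Over 60 counted steps of this class, the median shift is +1.5 kcal/mol, with eight of ten between +1.3 kcal/mol and +2.1 kcal/mol; among those counted, this step lies inside that span. With a further step of this class in hand, the reaction energy at ωB97M-V/def2-TZVP is estimated as the one at M06-2X/def2-TZVP plus 1.5 kcal/mol, with a margin of 0.6 kcal/mol (how far that span reaches from its median); what the margin covers is the shift's spread among the counted steps, not the error of either level. This step by the rule: 1.8 kcal/mol plus 1.5 kcal/mol comes to 3.3 kcal/mol, against 3.2 kcal/mol at ωB97M-V/def2-TZVP; the difference, 0.1 kcal/mol, is inside the margin.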